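Notes to self, for the next time I open this step. As drawn: `COC/[CH:5]=[CH:7]/[CH:6]=[CH2:8].CCC[CH:9]=[O:3]>>CCC[C@@H:9]1[CH2:8][CH:6]=[CH:7][C@H:5](COC)[O:3]1`. Start with the labels. C5 is the diene end that carries the methoxymethyl group, and C7 next to it carries only hydrogen. The other diene end is C8, a methylene end joined to C6. On the other partner, C9 is the carbonyl carbon, bearing the propyl group and a hydrogen, and O3 is the carbonyl oxygen.

As drawn, from left to right, this step is a hetero-Diels-Alder reaction of a diene with a heterodienophile.

Two bonds form: C8-C9 and C5-O3. C9-O3, C8-C6 and C7-C5 each drop to a single bond, and C6-C7 rises to a double bond. The product has a six-membered ring made of O3, C5, C7, C6, C8 and C9, with the propyl group on C9 and the methoxymethyl group on C5.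

The structures come from B3LYP-D3(BJ)/def2-SVP: the saddle point and the minima on both sides were optimised there. At the saddle point the reacting atoms form a ring of six atoms, and the shape is endo, with propyl as the reference group. Every other level in these notes is a single point on those structures.

Open questions. How high is the barrier to that saddle point? What reaction energy goes with it? And how far does each number differ from level to level?

One convention for everything below: what follows is electronic energy at B3LYP-D3(BJ)/def2-SVP in the gas phase, with each barrier counted from the separated molecules, wherever nothing else is named.

On the geometry's own level, the climb to the saddle point comes out as a barrier of 16.7 kcal/mol at B3LYP-D3(BJ)/def2-SVP in the gas phase, in electronic energy, above the separated molecules. The product side of the step comes with a -27.3 kcal/mol reaction energy at B3LYP-D3(BJ)/def2-SVP in the gas phase, in electronic energy, between the separate, relaxed molecules of the two sides.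

Now the first single point. The saddle point here stands at a barrier of 18.3 kcal/mol at M06-2X/6-31G(d)//B3LYP-D3(BJ)/def2-SVP in the gas phase, in electronic energy, above the separated molecules. For the overall step the calculation has a -34.3 kcal/mol reaction energy at M06-2X/6-31G(d)//B3LYP-D3(BJ)/def2-SVP in the gas phase, in electronic energy, between the separate, relaxed molecules of the two sides. Against the starting level, going from B3LYP-D3(BJ)/def2-SVP to M06-2X/6-31G(d)//B3LYP-D3(BJ)/def2-SVP, in electronic energy in the gas phase, raises the barrier, counted from the separated molecules, by 1.6 kcal/mol.

Next the functional stays and the basis set changes. The same saddle point stands at a barrier of 21.3 kcal/mol at M06-2X/6-311+G(d,p)//B3LYP-D3(BJ)/def2-SVP in the gas phase, in electronic energy, above the separated molecules. The overall step now carries a -29.5 kcal/mol reaction energy at M06-2X/6-311+G(d,p)//B3LYP-D3(BJ)/def2-SVP in the gas phase, in electronic energy, between the separate, relaxed molecules of the two sides. Against the starting level, going from B3LYP-D3(BJ)/def2-SVP to M06-2X/6-311+G(d,p)//B3LYP-D3(BJ)/def2-SVP, in electronic energy in the gas phase, raises the barrier, counted from the separated molecules, by 4.6 kcal/mol.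

Then another functional and another basis set. On the same structures the step has a barrier of 23.9 kcal/mol at ωB97X-D/def2-TZVP//B3LYP-D3(BJ)/def2-SVP in the gas phase, in electronic energy, above the separated molecules. Its overall energy change is a -26.7 kcal/mol reaction energy at ωB97X-D/def2-TZVP//B3LYP-D3(BJ)/def2-SVP in the gas phase, in electronic energy, between the separate, relaxed molecules of the two sides. Against the starting level, going from B3LYP-D3(BJ)/def2-SVP to ωB97X-D/def2-TZVP//B3LYP-D3(BJ)/def2-SVP, in electronic energy in the gas phase, raises the barrier, counted from the separated molecules, by 7.2 kcal/mol.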